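Two bonds have to be made in `[CH:7]#[N+:5][S-:9].CO/[CH:1]=[CH:4]/C=O>>CO[C@H:1]1[S:9][N:5]=[CH:7][C@@H:4]1C=O`: C7-C4 and S9-C1. No bond breaks outright as drawn; C7-N5 drops to a double bond and C4-C1 drops to a single bond. Start with the three-atom partner, `[CH:7]#[N+:5][S-:9]`. Its chain runs from C7, which carries one hydrogen, through N5 to S9. As drawn, C7 is triple-bonded to N5, N5 bears a formal positive charge and S9 bears a formal negative charge. The two ends of this chain, C7 and S9, take up the new bonds, and N5 in the middle takes up none. The other partner, `CO/[CH:1]=[CH:4]/C=O`, brings a two-carbon unit. C1 carries the methoxy group, C4 carries the formyl group, and C1 and C4 are joined by a double bond. Now read the labels across the arrow. C7 becomes attached to C4, the carbon with the formyl group, and S9 becomes attached to C1, the carbon with the methoxy group. The product as drawn holds a five-membered ring of one sulfur, one nitrogen and three carbons. Going round that ring, S9 is bonded to C1 and to N5, N5 is double-bonded to C7, C7 is bonded to C4, and C4 is bonded to C1. The formal charges of the chain are gone, and the product is drawn neutral. C1 and C4 are both drawn as stereocentres, each with one hydrogen. C7 keeps its hydrogen. No bond within the methoxy group or the formyl group changes. All of this belongs to the same step, and at its saddle point the formyl C=O is s-cis to the reacting C4-C1 double bond.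

Each number in a solvent rests on single points at the gas-phase geometries, in electronic energy at B3LYP-D3(BJ)/def2-SVP, and is set against the gas phase; the barrier is counted from the complex of the two partners; up to 0.5 kcal/mol counts as about the same. For this step the calculation arrives at a barrier of 14.7 kcal/mol in the gas phase. In acetonitrile the conductor-like model lowers the barrier by 2.8 kcal/mol and SMD lowers it by 3.4 kcal/mol. In toluene the conductor-like model lowers the barrier by 1.4 kcal/mol and SMD lowers it by 1.6 kcal/mol. In the conductor-like model the barrier comes out 1.4 kcal/mol lower in acetonitrile than in toluene. Charges are IAO charges. The labelled atoms are C7, N5 and S9 of the three-atom chain and C1 and C4 of the two-carbon unit, the atoms at which C7-C4 and S9-C1 form, C7-N5 drops to a double bond and C4-C1 drops to a single bond. At the transition state the labelled atoms bear about as much charge, signs aside, as at the reactant end of the path. Take 100 steps computed alike whose labelled atoms bear about as much charge, signs aside, at the transition state: acetonitrile in the conductor-like model lowers the barrier in 46 of them, leaves it about the same in 36 and raises it in 18; this step is among the 46 with the lower barrier; in SMD acetonitrile lowers this step's barrier.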